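`C/[N:8]=[CH:6]/[C:4](CC#N)=[CH:7]\[O:1][SiH:3](C)C>>C[N:8](/[CH:6]=[C:4](/CC#N)[CH:7]=[O:1])[SiH:3](C)C`

`C/[N:8]=[CH:6]/[C:4](C)=[CH:7]\[O:1][SiH:3](C)C>>C[N:8](/[CH:6]=[C:4](/C)[CH:7]=[O:1])[SiH:3](C)C`

As drawn, from left to right, either reaction is a 1,5-shift of a silyl group from oxygen to nitrogen.

The single change between the two structures stands on C4: the cyanomethyl member bears a cyanomethyl group there, a methylene carbon with a cyano group on it, and the methyl member bears a methyl group. Everything else in the two drawings is common. Each reactant is an open chain running O1, C7, C4, C6, N8, with a silyl enol ether at one end and an imine at the other; the C4-C7 and N8-C6 double bonds are joined through the single bond between C4 and C6. Si3 bears two methyl groups and a hydrogen and is attached to O1, and N8 bears a methyl group. In both reactions N8-Si3 forms and O1-Si3 breaks. C7-O1 rises to a double bond, C6-C4 rises to a double bond, C4-C7 drops to a single bond and N8-C6 drops to a single bond. The varied group sits on neither atom of the bonds that form or break: C4 lies next to C7 and C6, and these are the neighbours of O1 and N8. Each product is an aldehyde at C7, with O1 as its oxygen, and an enamine whose N8 carries Si3 and the methyl group, with the varied group still on C4.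

Electronic energy and the gas phase apply to every barrier here; both levels use one set of geometries, optimised at B3LYP-D3(BJ)/def2-SVP; either member's barrier starts from the reactant at its lowest located minimum; no lower barrier is named where the two lie within 1.0 kcal/mol.

At M06-2X/def2-TZVP the calculation gives 11.1 kcal/mol for the cyanomethyl member and 8.8 kcal/mol for the methyl member: the methyl member has the lower barrier, by 2.3 kcal/mol.

At ωB97M-V/def2-TZVP the barrier is 9.6 kcal/mol for the cyanomethyl member and 7.5 kcal/mol for the methyl member; the gap is 2.1 kcal/mol, and the lower barrier is the methyl member's.

The change from M06-2X/def2-TZVP to ωB97M-V/def2-TZVP moves the cyanomethyl member's barrier by -1.5 kcal/mol and the methyl member's by -1.3 kcal/mol; taken as the methyl member's barrier less the cyanomethyl member's, the gap is -2.3 kcal/mol at M06-2X/def2-TZVP and -2.1 kcal/mol at ωB97M-V/def2-TZVP, a move of 0.2 kcal/mol.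

Among 72 counted pairs that 62 reactions of the class form, the sizes of the moves have these medians: 1.3 kcal/mol for a barrier, 0.4 kcal/mol for a gap; for eight of ten gaps the move is 0.7 kcal/mol or less; of the 51 pairs whose gap is called at M06-2X/def2-TZVP, the order at ωB97M-V/def2-TZVP is the same in 50, the reverse in none and too close to call in 1; the count takes in this pair too.

If a further pair of this class is in question, what the gap is at M06-2X/def2-TZVP serves as the estimate at ωB97M-V/def2-TZVP, and eight of ten stay within 0.7 kcal/mol of that; the barriers themselves move at least twice as far: 1.3 kcal/mol in the median against 0.4 kcal/mol; what is counted is what the change of level does to a pair's gap, not the error of either level.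

The gap of this pair moves by 0.2 kcal/mol, which lies within the 0.7 kcal/mol that covers eight cases of ten; and the order stands: the lower barrier is the methyl member's at M06-2X/def2-TZVP and at ωB97M-V/def2-TZVP.

How often such an estimate holds was counted on some computed cases of the class; for further cases it may hold less often.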